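`C/[N+:4]([CH2-:2])=[CH:9]\[C:6](C)=O.CC[C:7]#[CH:1]`

Two bonds have to be made, C9-C7 and C2-C1, and none has to be broken, in `C/[N+:4]([CH2-:2])=[CH:9]\[C:6](C)=O.CC[C:7]#[CH:1]>>CC[C:7]1=[CH:1][CH2:2][N:4](C)[C@H:9]1[C:6](C)=O`. As drawn, from left to right, this step is a 1,3-dipolar cycloaddition of an azomethine ylide to an alkyne. The reacting part of the ylide `[CH2-:2]/[N+:4](C)=[CH:9]/[C:6](C)=O` is the chain C2, N4, C9. C2 is a methylene carbon with a formal negative charge. N4 carries the formal positive charge and a methyl group, and it is joined to C2 by a single bond and to C9 by a double bond. C9 bears one hydrogen and an acetyl group, whose carbonyl carbon is C6. The alkyne `[CH:1]#[C:7]CC` is a terminal one: C1 bears one hydrogen, C7 bears an ethyl group, and a triple bond joins the two. C7-C1 drops to a double bond, and N4-C9 drops to a single bond. The product `CC[C:7]1=[CH:1][CH2:2][N:4](C)[C@H:9]1[C:6](C)=O` has a new five-membered ring that holds one nitrogen and one carbon-carbon double bond. N4 is now a neutral amine nitrogen, and C9 is now a stereocentre. Harmonic frequencies, geometries and energies all come from B3LYP-D3(BJ)/def2-SVP, gas phase; both barriers are heights above the separated molecules; throughout this class two molecules meet at the saddle point. The zero-point energy is the vibrational energy left at absolute zero; the saddle point's share less the starting point's is added to the electronic barrier. This step's correction, +1.1 kcal/mol, is the barrier with zero-point energy, 3.2 kcal/mol, less the electronic barrier, 2.1 kcal/mol. 209 steps counted for the class: a median correction of +1.2 kcal/mol, four in five between +0.7 kcal/mol and +1.6 kcal/mol; this step's correction lies inside that range. An estimate for a further step of the class: its electronic barrier and 1.2 kcal/mol on top, give or take 0.5 kcal/mol; at least four counted steps in five bear that out. Checked on this step itself: 3.3 kcal/mol from the rule, 3.2 kcal/mol from the calculation, a distance of 0.1 kcal/mol, inside the margin.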